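How high is the barrier of this step, and how far does that number differ from one level of theory to the next?

The ring in which the bonds change holds six atoms at the saddle point of `CO[c:4]1[cH:1][cH:7]o[cH:3]1.COC(=O)OC[CH:5]=[O:9]>>COC(=O)OC[C@@H:5]1[C@H:3]2O[C@H:7]([CH:1]=[C:4]2OC)[O:9]1`: C3, C4, C1, C7, O9 and C5. The step drawn here, read from left to right, is a hetero-Diels-Alder reaction of a diene with a heterodienophile.

The five-membered ring of `CO[c:4]1[cH:1][cH:7]o[cH:3]1` carries the methoxy group on C4, and C3 and C7 are the two carbons bonded to the ring oxygen. In `COC(=O)OC[CH:5]=[O:9]`, C5 is the aldehyde carbon, double-bonded to O9, and a methylene next to it carries the carbonate group. Two new bonds form: C3-C5 joins the ring carbon to the aldehyde carbon, and C7-O9 joins the other ring carbon to the aldehyde oxygen. In the same step C5-O9 drops to a single bond, C3-C4 and C1-C7 drop to single bonds, and C4-C1 rises to a double bond. The product `COC(=O)OC[C@H:5]1[O:9][C@H:7]2[CH:1]=[C:4](OC)[C@@H:3]1O2` has the old ring oxygen as a bridge between C3 and C7.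

The saddle point and the minima on both sides were optimised at B3LYP-D3(BJ)/def2-SVP, and every other level here is a single point on those geometries. What does the step cost at the level of the geometry, and what does each other level give? What follows is electronic energy at B3LYP-D3(BJ)/def2-SVP in the gas phase, with each barrier counted from the separated molecules, wherever nothing else is named. The step has a barrier of 9.8 kcal/mol in electronic energy above the separated molecules at B3LYP-D3(BJ)/def2-SVP in the gas phase.

With the other basis set, the calculation gives a barrier of 9.1 kcal/mol in electronic energy above the separated molecules at B3LYP-D3(BJ)/6-31G(d)//B3LYP-D3(BJ)/def2-SVP in the gas phase. The next functional name brings a barrier of 6.8 kcal/mol in electronic energy above the separated molecules at PBE0-D3(BJ)/def2-SVP//B3LYP-D3(BJ)/def2-SVP in the gas phase. Then comes a barrier of 11.7 kcal/mol in electronic energy above the separated molecules at ωB97X-D/def2-SVP//B3LYP-D3(BJ)/def2-SVP in the gas phase. The series closes with a barrier of 14.6 kcal/mol in electronic energy above the separated molecules at ωB97M-V/def2-TZVP//B3LYP-D3(BJ)/def2-SVP in the gas phase.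

And the product side? The step comes with a -4.1 kcal/mol reaction energy in electronic energy between the separate, relaxed molecules of the two sides at B3LYP-D3(BJ)/def2-SVP in the gas phase. With the other basis set there stands a -6.3 kcal/mol reaction energy in electronic energy between the separate, relaxed molecules of the two sides at B3LYP-D3(BJ)/6-31G(d)//B3LYP-D3(BJ)/def2-SVP in the gas phase. The next name brings a -11.7 kcal/mol reaction energy in electronic energy between the separate, relaxed molecules of the two sides at PBE0-D3(BJ)/def2-SVP//B3LYP-D3(BJ)/def2-SVP in the gas phase. Then comes a -8.3 kcal/mol reaction energy in electronic energy between the separate, relaxed molecules of the two sides at ωB97X-D/def2-SVP//B3LYP-D3(BJ)/def2-SVP in the gas phase. The series closes with a -7.4 kcal/mol reaction energy in electronic energy between the separate, relaxed molecules of the two sides at ωB97M-V/def2-TZVP//B3LYP-D3(BJ)/def2-SVP in the gas phase.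

How far does each barrier stand from the one at the level of the geometry? Starting with the other basis set, set against B3LYP-D3(BJ)/def2-SVP, B3LYP-D3(BJ)/6-31G(d)//B3LYP-D3(BJ)/def2-SVP moves the barrier, counted from the separated molecules, by 0.7 kcal/mol: the two values count as about the same; both barriers are in electronic energy in the gas phase. Turning to the next name, set against B3LYP-D3(BJ)/def2-SVP, PBE0-D3(BJ)/def2-SVP//B3LYP-D3(BJ)/def2-SVP lowers the barrier, counted from the separated molecules, by 3.0 kcal/mol; both barriers are in electronic energy in the gas phase. Then, set against B3LYP-D3(BJ)/def2-SVP, ωB97X-D/def2-SVP//B3LYP-D3(BJ)/def2-SVP raises the barrier, counted from the separated molecules, by 1.9 kcal/mol; both barriers are in electronic energy in the gas phase. At the end of the series, set against B3LYP-D3(BJ)/def2-SVP, ωB97M-V/def2-TZVP//B3LYP-D3(BJ)/def2-SVP raises the barrier, counted from the separated molecules, by 4.8 kcal/mol; both barriers are in electronic energy in the gas phase.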